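`C[C@@H:9]([O:6][CH:4]=[CH2:5])[C:8]#[C:7]c1ccc(C#N)cc1`

Note to self: start from the drawing. A methyl group and one hydrogen sit on C9, and C9 is bonded to O6 and to the alkyne carbon C8. O6 leads on to the vinyl unit of C4 and C5, with C5 as the terminal methylene. The other alkyne carbon, C7, carries a benzene ring with a cyano group para to C7.

The step as drawn: `C[C@@H:9]([O:6][CH:4]=[CH2:5])[C:8]#[C:7]c1ccc(C#N)cc1>>C[CH:9]=[C:8]=[C:7](c1ccc(C#N)cc1)[CH2:5][CH:4]=[O:6]`.

Reading the two sides against each other, C5-C7 forms and O6-C9 breaks. C4-O6 rises to a double bond and C5-C4 drops to a single bond. C9-C8 gains double-bond character, while C8-C7 goes from a triple to a double bond. The six atoms C5, C4, O6, C9, C8 and C7 form a ring in the transition state.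

As drawn, from left to right, this step is a propargyl Claisen-type [3,3]-sigmatropic rearrangement to an allene.

In the computed transition state, the group on the carbon losing its bond to oxygen is pseudo-equatorial: seen along the breaking bond, it lies farther than that carbon's hydrogen from the carbon beyond the oxygen; the pseudo-axial arrangement was not computed, so this barrier is that of the pseudo-equatorial arrangement alone and is not shown to be the reaction's lowest.

Before any numbers, what would one expect from these structures? The forecaster pictured a barrier of the height of a thermal shift of an unactivated ether. The methyl group on C9 should lower that modestly. The aryl ring on C7 should trim it somewhat, since it could spread the electron density expected to gather on C7. The cyano group was thought to make that slightly easier.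

For the whole step, the forecaster reasoned that a strong carbonyl double bond and a carbon-carbon single bond would replace a carbon-oxygen single bond and a carbon-carbon double bond. It reasoned that the change from alkyne to a less stable allene would pay part of that gain back. The step should therefore be clearly exothermic.

From here on, energies are given in electronic energy at ωB97M-V/def2-TZVP//B3LYP-D3(BJ)/def2-SVP in the gas phase, unless something else is named, and a barrier is counted from the reactant at its lowest located minimum.

So how high is the saddle point? The calculation arrives at a 33.7 kcal/mol barrier in electronic energy above the reactant at its lowest located minimum at ωB97M-V/def2-TZVP//B3LYP-D3(BJ)/def2-SVP in the gas phase. The blind forecast of 30.0 kcal/mol for the barrier in electronic energy above the reactant at its lowest located minimum at ωB97M-V/def2-TZVP//B3LYP-D3(BJ)/def2-SVP in the gas phase came out 3.7 kcal/mol too low.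

A second starting point exists, and from it the calculation has a 32.2 kcal/mol barrier in electronic energy above the minimum at the reactant end of the path at ωB97M-V/def2-TZVP//B3LYP-D3(BJ)/def2-SVP in the gas phase.

Next comes the level of theory, on unchanged geometries. On the geometries optimised at B3LYP-D3(BJ)/def2-SVP, the saddle point's and those of the minima on both sides, the barrier in electronic energy above the reactant at its lowest located minimum in the gas phase comes to 28.2 kcal/mol at B3LYP-D3(BJ)/def2-SVP, 26.9 kcal/mol at B3LYP-D3(BJ)/def2-TZVP, 33.1 kcal/mol at ωB97X-D/6-311+G(d,p), 35.1 kcal/mol at ωB97X-D/def2-SVP and 33.7 kcal/mol at ωB97M-V/def2-TZVP. Measured against the geometries' own level, going from B3LYP-D3(BJ)/def2-SVP to B3LYP-D3(BJ)/def2-TZVP//B3LYP-D3(BJ)/def2-SVP, in electronic energy in the gas phase, lowers the barrier, counted from the reactant at its lowest located minimum, by 1.3 kcal/mol. In the same comparison, going from B3LYP-D3(BJ)/def2-SVP to ωB97X-D/6-311+G(d,p)//B3LYP-D3(BJ)/def2-SVP, in electronic energy in the gas phase, raises the barrier, counted from the reactant at its lowest located minimum, by 4.9 kcal/mol. One entry remains, and here going from B3LYP-D3(BJ)/def2-SVP to ωB97X-D/def2-SVP//B3LYP-D3(BJ)/def2-SVP, in electronic energy in the gas phase, raises the barrier, counted from the reactant at its lowest located minimum, by 6.9 kcal/mol.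

Solvent comes last, with four continuum settings to go through. Going from the gas phase to a conductor-like polarizable continuum model of acetonitrile at B3LYP-D3(BJ)/def2-SVP, in electronic energy, moves the barrier, counted from the reactant at its lowest located minimum, by 0.5 kcal/mol, which counts as about the same. Likewise, going from the gas phase to the SMD (solvation model based on density) continuum model of acetonitrile at B3LYP-D3(BJ)/def2-SVP, in electronic energy, moves the barrier, counted from the reactant at its lowest located minimum, by 0.2 kcal/mol, which counts as about the same. Then, going from the gas phase to a conductor-like polarizable continuum model of toluene at B3LYP-D3(BJ)/def2-SVP, in electronic energy, moves the barrier, counted from the reactant at its lowest located minimum, by 0.2 kcal/mol, which counts as about the same. Finally, going from the gas phase to the SMD (solvation model based on density) continuum model of toluene at B3LYP-D3(BJ)/def2-SVP, in electronic energy, moves the barrier, counted from the reactant at its lowest located minimum, by 0.2 kcal/mol, which counts as about the same.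

The step ends in `CC=C=C(CC=O)c1ccc(C#N)cc1`, an aldehyde that carries the allene. The path closes with a reaction energy in electronic energy between the minima at the two ends of the path at B3LYP-D3(BJ)/def2-SVP in the gas phase that comes to -20.7 kcal/mol. The calculation also has a reaction energy in electronic energy between the minima at the two ends of the path at ωB97M-V/def2-TZVP//B3LYP-D3(BJ)/def2-SVP in the gas phase that comes to -19.4 kcal/mol. The two sides show a reaction energy in electronic energy between the separate, relaxed molecules of the two sides at ωB97M-V/def2-TZVP//B3LYP-D3(BJ)/def2-SVP in the gas phase that comes to -18.7 kcal/mol. The blind forecast of -14.0 kcal/mol for the reaction energy in electronic energy between the separate, relaxed molecules of the two sides at ωB97M-V/def2-TZVP//B3LYP-D3(BJ)/def2-SVP in the gas phase came out 4.7 kcal/mol too high.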